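`N#CC[N:5]=[N+:2]=[N-:9].CN(C)[C:6]#[C:1]C`

Two bonds have to be made: N5-C6 and N9-C1. As drawn, no bond breaks. I write the reaction down with its labels: `N#CC[N:5]=[N+:2]=[N-:9].CN(C)[C:6]#[C:1]C>>CN(C)[c:6]1[n:5](CC#N)[n:2][n:9][c:1]1C`. As drawn, from left to right, this step is a 1,3-dipolar cycloaddition of an azide to an alkyne.

I start with the azide, `N#CC[N:5]=[N+:2]=[N-:9]`. Its three nitrogens form a chain. N5 stands at one end and carries the cyanomethyl group. N2 stands in the middle and has the formal positive charge. N9 stands at the other end and has the formal negative charge. The azide draws N2-N9 as a double bond.

Now the alkyne, `C[C:1]#[C:6]N(C)C`. It has a triple bond between C6 and C1. C6 carries the dimethylamino group. C1 carries a methyl group.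

Then the product, `C[c:1]1[n:9][n:2][n:5](CC#N)[c:6]1N(C)C`. It holds a five-membered ring of three nitrogens and two carbons. I walk round that ring by label: C6, N5, N2, N9, C1, and back to C6. So N5 binds C6, and N9 binds C1. That fixes which atom goes where. The two ends of the azide chain reach the two carbons of the triple bond. The cyanomethyl group stays on N5. The dimethylamino group stays on C6. The two groups are now neighbours on the ring. The cyano group itself appears unchanged on both sides.

The drawing can take me no further. The rest belongs to the calculation. Energies are given in electronic energy at B3LYP-D3(BJ)/def2-SVP in the gas phase and a barrier is counted from the complex of the two partners, unless something else is named. Also, charges are IAO charges and bond orders are Wiberg bond orders in the IAO basis.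

How high is the barrier for this step? The calculation gives a barrier of 9.9 kcal/mol above the complex of the two partners, in electronic energy at B3LYP-D3(BJ)/def2-SVP in the gas phase. Beside it stands a barrier of 15.6 kcal/mol above the complex of the two partners, in electronic energy at ωB97M-V/def2-TZVP//B3LYP-D3(BJ)/def2-SVP in the gas phase.

Where does the transition state lie? The transition state comes at 18% of the stretch of the path in which the bonds change. How far have the forming bonds come there? At the transition state the two forming bonds stand, on average, at 18% of their change in bond order; under 40% counts as early and over 60% as late, so it is early; the per cent of the stretch measures something else, the place on the way. Which of N5-C6 and N9-C1 has come further there? At the transition state, N5-C6 is less advanced than N9-C1.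

I look at the atoms of N5-C6 and N9-C1. Once 18% of the stretch of the path in which the bonds change lies behind, the electronic energy at B3LYP-D3(BJ)/def2-SVP in the gas phase has come to 9.9 kcal/mol above the complex of the two partners; N5-C6 measures 2.80 Å (bond order 0.08), N9-C1 measures 1.97 Å (0.41).

Do the two new bonds change together, or one after the other? Along the path N9-C1 changes before N5-C6. Where on the stretch does each bond reach the middle of its change? N9-C1 has made half of its change by 27% of the stretch of the path in which the bonds change. N5-C6 has made half of its change by 75% of that stretch. The path runs in two stages through a single transition state, with no minimum between them.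

What do N5-C6 and N9-C1 look like at the middle of the stretch? Once 50% of the stretch of the path in which the bonds change lies behind, the electronic energy at B3LYP-D3(BJ)/def2-SVP in the gas phase has come to 5.0 kcal/mol below the complex of the two partners; N5-C6 measures 2.44 Å (bond order 0.23), N9-C1 measures 1.41 Å (1.12).

Then I return to N5-C6 and N9-C1 once again. Once 99% of that stretch lies behind, the energy has come to -50.9 kcal/mol; N5-C6 measures 1.48 Å (bond order 1.09), N9-C1 measures 1.37 Å (1.28).

From the point at 99% of that stretch the energy has 17.3 kcal/mol yet to fall to the minimum at the product end of the path. The step has a -68.2 kcal/mol reaction energy between the minima at the two ends of the path, in electronic energy at B3LYP-D3(BJ)/def2-SVP in the gas phase.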